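Take the bonds that have to be made and broken in `C[O:7][C:3]Cl.COc1ccccc1[SiH3:4]>>COc1ccccc1[SiH2:4][C@@H:3](Cl)[O:7]C`: C3-Si4 forms, C3-H4 forms and Si4-H4 breaks. Read the two partners from left to right. On the left, C3 carries a chlorine and the methoxy oxygen O7, and those are its only two bonds. On the right, Si4 carries three hydrogens and a benzene ring, with a methoxy group on the neighbouring ring carbon. What happens to H4? It leaves Si4 and ends on C3, and C3 also takes up Si4 itself, so C3 has four bonds in the product: to chlorine, O7, Si4 and the former H4.

As drawn, from left to right, this step is an insertion of a singlet carbene into the Si-H bond of a hydrosilane.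

Now you have two questions open. How high is the saddle point between these two partners? And when someone quotes you "the barrier" for this step, how much does that number depend on the method behind it? You need to know what is being counted before you can answer. Unless something else is named, barriers are counted from the separated molecules and given in electronic energy, in the gas phase, at ωB97M-V/def2-TZVP//B3LYP-D3(BJ)/def2-SVP. For this step, the calculation finds a barrier of 9.2 kcal/mol above the separated molecules, in electronic energy at ωB97M-V/def2-TZVP//B3LYP-D3(BJ)/def2-SVP in the gas phase.

Is that the only number you will meet? You will meet several, all correct. Keep the structures fixed and change the method applied to them. Level after level on the same structures (the saddle point and the minima on both sides, from B3LYP-D3(BJ)/def2-SVP), the barrier in electronic energy above the separated molecules in the gas phase reads 6.8 kcal/mol at B3LYP-D3(BJ)/def2-SVP, 8.0 kcal/mol at B3LYP-D3(BJ)/6-31G(d), 8.6 kcal/mol at B3LYP-D3(BJ)/def2-TZVP, 9.2 kcal/mol at M06-2X/def2-TZVP and 9.2 kcal/mol at ωB97M-V/def2-TZVP.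

What does each shift come to against the level that gave you the geometries? Take the three in turn. Set against B3LYP-D3(BJ)/def2-SVP, B3LYP-D3(BJ)/6-31G(d)//B3LYP-D3(BJ)/def2-SVP raises the barrier, counted from the separated molecules, by 1.2 kcal/mol; both barriers are in electronic energy in the gas phase. Next, set against B3LYP-D3(BJ)/def2-SVP, B3LYP-D3(BJ)/def2-TZVP//B3LYP-D3(BJ)/def2-SVP raises the barrier, counted from the separated molecules, by 1.8 kcal/mol; both barriers are in electronic energy in the gas phase. Then, set against B3LYP-D3(BJ)/def2-SVP, M06-2X/def2-TZVP//B3LYP-D3(BJ)/def2-SVP raises the barrier, counted from the separated molecules, by 2.4 kcal/mol; both barriers are in electronic energy in the gas phase.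

Where does the step lead, then? Look at the two ends of the path. The step has a -55.2 kcal/mol reaction energy between the minima at the two ends of the path, in electronic energy at B3LYP-D3(BJ)/def2-SVP in the gas phase. It also has a -55.4 kcal/mol reaction energy between the minima at the two ends of the path, in electronic energy at ωB97M-V/def2-TZVP//B3LYP-D3(BJ)/def2-SVP in the gas phase.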